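The question is which bonds change in the step `C[Si](C)(C)O[C:9]1=[CH:4][C:6](=[O:3])[C:5](=[O:2])[N:10]1C>>C[Si](C)(C)O/[C:9](=[N:10]\C)[CH:4]=[C:6]=[O:3].[C-:5]#[O+:2]`, what the step leaves behind, and what barrier it carries.

The reactant `C[N:10]1[C:5](=[O:2])[C:6](=[O:3])[CH:4]=[C:9]1O[Si](C)(C)C` is built on a five-membered ring of N10, C5, C6, C4 and C9. N10 carries a methyl group and is bonded to C5 and C9 in the ring. C5 carries O2 as a carbonyl oxygen, and C6, its neighbour, carries O3 in the same way, so two carbonyl groups stand side by side. C6 is bonded to C4, which carries one hydrogen and a double bond to C9. C9 carries the trimethylsilyloxy group and closes the ring at N10.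

On the right of the arrow, C5 is gone from the ring: with O2 it leaves as carbon monoxide, `[C-:5]#[O+:2]`. Two bonds must break for that, N10-C5 and C5-C6, and both break in the same step. That opens the ring and leaves a chain, `C/[N:10]=[C:9](/[CH:4]=[C:6]=[O:3])O[Si](C)(C)C`, with N10 and its methyl group at one end and O3 at the other.

Each end of the chain has lost its bond to C5. At the nitrogen end, N10-C9 rises to a double bond, so N10 becomes an imine nitrogen. At the other end, C6-C4 rises to a double bond, so C4, C6 and O3 form a ketene. Between them, C4-C9 drops to a single bond. The methyl group stays on N10, the trimethylsilyloxy group stays on C9 and the hydrogen stays on C4; no bond to silicon is among those that change. One ring gives two molecules in this step, and what remains to be found is the height of the barrier.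

Each number in a solvent rests on single points at the gas-phase geometries, in electronic energy at B3LYP-D3(BJ)/def2-SVP, and is set against the gas phase; the barrier is counted from the minimum at the reactant end of the path; up to 0.5 kcal/mol counts as about the same. For this ring opening the calculation arrives at a barrier of 44.8 kcal/mol in the gas phase. Acetonitrile raises the barrier by 6.4 kcal/mol in the conductor-like model and raises it by 7.7 kcal/mol in SMD. Toluene raises the barrier by 3.5 kcal/mol in the conductor-like model and raises it by 5.0 kcal/mol in SMD. Acetonitrile leaves the barrier 2.9 kcal/mol above where toluene leaves it, both in the conductor-like model. The charges are IAO charges.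

The labelled atoms are N10, C4, C5, C6, C9, O2 and O3 as drawn in the reactant: N10-C5 and C5-C6 break, N10-C9 and C6-C4 rise to double bonds, C4-C9 drops to a single bond, and C5-O2 ends as the triple bond of carbon monoxide. The labelled atoms bear 0.20 e less charge, whatever its sign, at the transition state than at the reactant end of the path. In every 100 steps computed alike whose labelled atoms bear over 0.10 e less charge, signs aside, at the transition state, acetonitrile in the conductor-like model lowers the barrier in 31, raises it in 34 and leaves it about the same in 35: this step belongs to the 34 with the higher barrier; in SMD acetonitrile raises this step's barrier.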